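I start with the groups on the reacting atoms in the drawing: `CN(C)[C:7](=O)[CH-:3][N+:4](C)(C)[CH2:6][CH:8]=[CH2:2]>>CN(C)[C:7](=O)[C@H:3]([CH2:2][CH:8]=[CH2:6])[N:4](C)C`. As drawn, from left to right, this step is a [2,3]-sigmatropic rearrangement of an allylic sulfonium or ammonium ylide. On the left, C3 carries a negative formal charge, one hydrogen and C7, the carbonyl carbon of a dimethylamide group. Its remaining neighbour is N4, which carries the positive formal charge. N4 has four carbon neighbours: C3, two methyl groups and C6. C6 is a methylene carbon attached to C8, a carbon with one hydrogen, and C8 is double-bonded to C2, a methylene end. C6, C8 and C2 therefore make up the allyl group on nitrogen. The two formal charges sit on neighbouring atoms, and the molecule as a whole is neutral. Along the chain through N4, C6 and C8, the terminal carbon C2 stands four bonds away from C3.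

Between the two sides of the drawing, the C2-C3 bond forms, joining that terminal carbon to the negatively charged carbon. The C6-N4 bond breaks, which separates N4 from the allyl group. C8-C6 rises to a double bond, and C2-C8 drops to a single bond. In the product, the allyl group hangs from C3 through C2, and C6 is the new methylene end of its double bond. C3 now bears a hydrogen, C2, C7 and N4, four different groups, and the drawing gives it a defined configuration. N4 is a neutral tertiary amine nitrogen with its two methyl groups, and both formal charges are gone.

Gas phase, electronic energies, barriers from the reactant at its lowest located minimum; the geometries come from B3LYP-D3(BJ)/def2-SVP. The barrier of this step: 5.2 kcal/mol at B3LYP-D3(BJ)/def2-SVP; 13.4 kcal/mol at ωB97M-V/def2-TZVP; the move, +8.2 kcal/mol. Of its class 31 steps are computed alike: for them that move has a median of +6.3 kcal/mol, and eight of ten lie between +4.0 kcal/mol and +8.8 kcal/mol: this step lies inside that span. For a next step of this class computed alike: add the class's median to the barrier at B3LYP-D3(BJ)/def2-SVP and allow for 2.5 kcal/mol: in eight of ten or more of these steps the sum lay that near the barrier at ωB97M-V/def2-TZVP. This step's own sum, 11.5 kcal/mol, misses its barrier at ωB97M-V/def2-TZVP by 1.9 kcal/mol: within the allowance; without the median added the miss is 8.2 kcal/mol; this step is one of the 31 steps counted.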